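Notes to self on the rearrangement `C=[N:3][NH:5][C:8](O)=[O:7]>>[H]/[N:5]=[C:8](\O)[O:7][N:3]=C`. On seeing the structures, the forecaster thought of a shift of N3 across the three-atom unit N5, C8, O7. Read off the drawing: N5-N3 breaks, N3-O7 forms, and the reacting atoms N3, N5, C8 and O7 close a ring of four atoms at the saddle point. The hydroxyl group on C8 and the methylene end on N3 appear on both sides of the arrow.

The forecaster reasoned that a shift through a four-membered ring is disfavoured by its orbitals. It reasoned that the lone pair and the double bond on the migrating nitrogen could give no real help. The forecaster held that the hydroxyl group would be a spectator unable to repair this, so the barrier was expected to be very high. On the energy balance, the forecaster argued that a strong carbonyl and a nitrogen-nitrogen single bond would be traded for a carbon-nitrogen double bond and a weak nitrogen-oxygen single bond. The step should therefore cost energy overall, and the forecaster concluded that the transition state would look like the product. It pictured the breaking bond as much stretched, and it pictured the forming bond as already far along. The two distances were guessed to be equal.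

Now the geometry from the calculation. The starting point has N5-N3 at 1.36 Å at the reactant end of the path, and the far end has N3-O7 at 1.39 Å at the product end of the path. At the saddle point the calculation gives 2.01 Å for N3-O7 and 2.12 Å for N5-N3 at the transition state, with a single imaginary frequency of 680i cm-1. A convention to keep in mind for what comes next: by bond order is meant the Wiberg bond order in the IAO basis, by charge the IAO charge, at B3LYP-D3(BJ)/def2-SVP. The calculation finds that N3-O7 has covered 41% of the way to its product bond order at the transition state, and that N5-N3 has covered 65% of the way to its product bond order. The average is worth noting: on average the two forming and breaking bonds stand at 53% of their change in bond order. For the two bonds inside the three-atom unit the calculation gives N5-C8 with a bond order of 1.49 and C8-O7 with a bond order of 1.32.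

Next the energies. The convention: energies are given in electronic energy at ωB97M-V/def2-TZVP//B3LYP-D3(BJ)/def2-SVP in the gas phase, unless something else is named, and a barrier is counted from the minimum at the reactant end of the path. For the climb the calculation gives an 85.3 kcal/mol barrier in electronic energy above the minimum at the reactant end of the path at ωB97M-V/def2-TZVP//B3LYP-D3(BJ)/def2-SVP in the gas phase. Across the whole step it gives a reaction energy of 35.9 kcal/mol in electronic energy between the minima at the two ends of the path at ωB97M-V/def2-TZVP//B3LYP-D3(BJ)/def2-SVP in the gas phase.

Verdicts, item by item. On the height: the blind forecast of 60.0 kcal/mol for the barrier in electronic energy above the minimum at the reactant end of the path at ωB97M-V/def2-TZVP//B3LYP-D3(BJ)/def2-SVP in the gas phase came out 25.3 kcal/mol too low. On the forming bond: the blind forecast of 1.85 Å for N3-O7 at the transition state came out 0.16 Å too short. On the breaking bond: the forecast of 1.85 Å for N5-N3 came out 0.27 Å too short. On where the saddle point lies: the blind forecast that the transition state would be late does not hold: the saddle point is central.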